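Bonds to track in `Fc1c(F)c(F)c([C@@H:5]2[CH:8]=[CH:6][CH2:1][N:9]=[N:7]2)c(F)c1F>>Fc1c(F)c(F)c(/[CH:5]=[CH:8]\[CH:6]=[CH2:1])c(F)c1F.[N:9]#[N:7]`: C5-N7 and C1-N9 break, and no bond has to be made between atoms that were unjoined. Everything else is a change of order inside the skeleton that stays. C5-C8 rises to a double bond. C6-C1 rises to a double bond. N9-N7 rises to a triple bond. C8-C6 drops to a single bond.

Now the reactant as drawn. It is a six-membered ring of four carbons and two adjacent nitrogens, with one carbon-carbon double bond and one nitrogen-nitrogen double bond. Walk round it: C5, C8, C6, C1, N9, N7, and back to C5. C5 carries one hydrogen and the pentafluorophenyl ring, and it is a stereocentre. C1 is the methylene carbon. So the two nitrogens hang between C5 and C1, and the alkene carbons C8 and C6 link those same two carbons on the other side of the ring.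

Cut both carbon-nitrogen bonds and the ring falls into two fragments. N7 and N9 leave as dinitrogen. The four carbons stay behind as an open chain, C5, C8, C6, C1, and that chain is the diene, with a double bond at each end and a single bond in the middle where the ring's double bond used to be. C1 ends up as the methylene end. C5 keeps its hydrogen and its aryl ring but is no longer a stereocentre. As drawn, the aryl ring and C6 stand on the same side of the C5-C8 double bond. No hydrogen moves, the fluorines stay where they are, and no formal charge appears anywhere in the drawn structures. Bookkeeping: three bonds give up an electron pair and three take one up, all in the same step.

How high is the saddle point between the ring and diene plus dinitrogen?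

Energies are electronic, at B3LYP-D3(BJ)/def2-SVP; the barrier is counted from the minimum at the reactant end of the path; each number in a solvent rests on single points at the gas-phase geometries and is set against the gas phase; 0.5 kcal/mol or less counts as about the same.

For this loss of dinitrogen, the calculation gives a barrier of 9.6 kcal/mol in the gas phase.

For acetonitrile, the conductor-like model raises the barrier by 1.7 kcal/mol; SMD raises it by 2.2 kcal/mol.

For toluene, the conductor-like model raises the barrier by 1.0 kcal/mol; SMD raises it by 1.3 kcal/mol.

In the conductor-like model the barrier comes out 0.7 kcal/mol higher in acetonitrile than in toluene.

The charges are IAO charges.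

The labelled atoms are the ring atoms C5, C8, C6, C1, N9 and N7 as drawn: C5-N7 and C1-N9 break, and the bond order changes at C5-C8, C6-C1, N9-N7 and C8-C6.

The labelled atoms bear about as much charge, whatever its sign, at the transition state as at the reactant end of the path.

In every 100 steps computed alike whose labelled atoms bear about as much charge, signs aside, at the transition state, acetonitrile in the conductor-like model lowers the barrier in 55, raises it in 12 and leaves it about the same in 33: this step belongs to the 12 with the higher barrier; in SMD acetonitrile raises this step's barrier.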